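Student: What has to change in the bonds for this ring to close, and how costly is it? `c1(O)ccc(/C=C2\OC(C=C2c2cc(Br)c(OC[CH:4]=[CH2:5])[c:7]c2)=O)cc1Br>>C(/c1cc(c(O)cc1)Br)=C1/OC(C=C1c1c[c:7]2[C@H:4](COc2c(c1)Br)[CH2:5])=O`

Tutor: One bond has to form, C4-C7, and the drawing shows none breaking. C7 is the aryl carbon that carries the radical, and C4 is the inner carbon of the allyl double bond. In the product, C5-C4 becomes single and the terminal carbon C5 carries the radical.

Now look at what sits around these atoms. The ether oxygen stands on the ring carbon next to C7, and a bromine stands on the carbon beyond that one. C4 is joined through a methylene carbon to that oxygen, so C4-C7 closes a ring that holds the oxygen. The remaining substituent on the arene is an unsaturated lactone, drawn unchanged on both sides.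

As drawn, the step is a closure of a five-membered ring by an aryl radical on an allyl group.

So how far apart are C4 and C7 at the saddle point, and how much has C5-C4 changed there? The calculation yields C4-C7 at 2.34 Å in the transition state, next to a C5-C4 distance of 1.34 Å at the saddle point. Beside them stand a C5-C4 distance of 1.32 Å in the path's first minimum and a C5-C4 distance of 1.48 Å at the path's end. The ring bond itself shows C4-C7 measuring 1.52 Å in the path's last minimum.

That leaves two questions: what is the barrier, and where does the step finish?

The origin of both energies and geometries is OrbMol v2 (a neural network potential). Turning to energies, counting starts at the path's first minimum, in gas-phase electronic energy. This ring closure has a barrier of 2.3 kcal/mol. The whole step comes with a reaction energy of -34.7 kcal/mol, from one end of the path to the other. The path began from one starting conformer. The potential imitates ωB97M-V/def2-TZVPD.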